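`COC(=O)[N-:2]/[N+:5](C)=[N:9]/C.FC[C:1]#[CH:3]>>COC(=O)[N:2]1[N:5](C)[N:9](C)[C:1](CF)=[CH:3]1`

`C/[N:9]=[N+:5](\C)[N-:2]C(=O)C(F)(F)F.FC[C:1]#[CH:3]>>C[N:9]1[N:5](C)[N:2](C(=O)C(F)(F)F)[CH:3]=[C:1]1CF`

The two reactions shown share their class: either one, taken from left to right as drawn, is a 1,3-dipolar cycloaddition of an azimine to an alkyne.

The methoxycarbonyl member and the trifluoroacetyl member start from the same alkyne and the same three-nitrogen chain. The alkyne carries a fluoromethyl group on C1 and a hydrogen on C3; the chain runs N9, N5, N2, with a methyl group on N9 and another on N5. On the left-hand side of each reaction stand two separate molecules: this alkyne and an azimine, drawn with a double bond between N9 and N5, a positive charge on N5 and a negative charge on N2. On the right-hand side stands one molecule with no formal charges, a ring of five atoms: N2, N5, N9, C1 and C3.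

The ring has two bonds that the left-hand side lacks: N9-C1 forms at one end of the alkyne, and N2-C3 forms at the other. No bond between these atoms breaks outright, but N9-N5 drops to a single bond, and C1-C3, a triple bond on the left, drops to a double bond in the ring.

The one group that changes from member to member sits on N2, on both sides of the reaction: methoxycarbonyl in one member, trifluoroacetyl in the other. Its carbonyl carbon is bonded directly to N2, an atom that gains a new bond. The part that differs, methoxy against trifluoromethyl, is attached to that carbonyl carbon, two bonds from N2.

In the solvent model no structure is relaxed again: reactants and products stand as optimised in the gas phase; lower means more negative or less positive, and a lower member is named only where the two differ by more than 1.0 kcal/mol; both reaction energies are defined alike: the difference between the separate, relaxed molecules of the two sides, with the left-hand side subtracted; only the medium changes; the reaction energies stay electronic and at B3LYP-D3(BJ)/def2-SVP.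

The reaction energies in the gas phase are -67.6 kcal/mol (the methoxycarbonyl member) and -66.6 kcal/mol (the trifluoroacetyl member), 1.0 kcal/mol from each other: no lower member is named.

In a conductor-like polarizable continuum model of acetonitrile, -59.3 kcal/mol is computed as the reaction energy of the methoxycarbonyl member, -57.9 kcal/mol as that of the trifluoroacetyl member; the two differ by 1.4 kcal/mol, with the methoxycarbonyl member the lower.

Subtracting the methoxycarbonyl member's reaction energy from the trifluoroacetyl member's gives the energy of a formal exchange: the trifluoroacetyl member's reaction forwards, the methoxycarbonyl member's backwards.

On going from the gas phase to the conductor-like model of acetonitrile the reaction energy of the methoxycarbonyl member shifts by +8.3 kcal/mol, the one of the trifluoroacetyl member by +8.7 kcal/mol; with its sign, the difference is +1.0 kcal/mol before and +1.4 kcal/mol after the change, 0.4 kcal/mol apart.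

From 377 reactions of this class 570 pairs were formed and counted: one reaction energy shifts by 6.7 kcal/mol and a pair's difference by 1.4 kcal/mol (median sizes); in eight pairs out of ten the difference changes by 3.1 kcal/mol at most; 447 pairs can be ranked in the gas phase, and in the conductor-like model of acetonitrile the ranking is unchanged in 399, reversed in 4 and lost, as too close, in 44; this pair is one of the pairs counted for the class.

If a further pair from the class is to be judged, take the difference as it stands in the gas phase and use that value in the conductor-like model of acetonitrile: eight pairs out of ten stay within 3.1 kcal/mol; in 399 of the 447 ranked pairs the lower member stays the same; a difference changes by 1.4 kcal/mol in the median, a reaction energy on its own shifts by 6.7 kcal/mol: at least twice as much; whether the continuum model is right in itself, these counts do not say.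

This pair's own difference changes by 0.4 kcal/mol between the two settings, within the rule's 3.1 kcal/mol; in the gas phase no lower member can be named, while in the conductor-like model of acetonitrile the methoxycarbonyl member lies lower.

How often such an estimate holds was counted on some computed cases of the class; for further cases it may hold less often.

B3LYP-D3(BJ)/def2-SVP puts the gas-phase reaction energies too low: on the same geometries ωB97M-V/def2-TZVP gives -65.0 kcal/mol for the methoxycarbonyl member and -62.8 kcal/mol for the trifluoroacetyl member. By those values the methoxycarbonyl member has the lower reaction energy.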